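What comes apart in this bicyclic amide, and what stands on each side of the step?

Start with the drawing: `CN(C)C(=O)[C@H:1]1[CH2:9][C@@H:7]2[CH:4]=[CH:2][C@H:10]1[CH:3]=[CH:8]2>>CN(C)C(=O)[CH:1]=[CH2:9].[cH:7]1[cH:4][cH:2][cH:10][cH:3][cH:8]1`. The left side is one molecule, and its dimethylamide group sits on C1 through the carbonyl carbon. C1 also carries one hydrogen. C9, the ring atom bonded to C1, is a methylene carbon. Two bridgehead carbons stand next to this pair: C10 is bonded to C1, and C7 is bonded to C9. Each bridgehead carries one hydrogen.

The step drawn here, read from left to right, is a retro-Diels-Alder loss of an alkene from a bicyclooctadiene to an arene.

Two bonds break: C7-C9 and C10-C1. The right side holds two molecules. One is an acrylamide with two methyl groups on its nitrogen, and C9 is its terminal methylene carbon. C1-C9 rises to a double bond. The other molecule is benzene, and its ring is made of C7, C4, C2, C10, C3 and C8. C7-C4, C7-C8, C2-C10 and C10-C3 gain double-bond character. C4-C2 and C3-C8 are the drawn double bonds of the reactant, and on the product side they are ring bonds of benzene.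

Both reaction energies are taken between the separate, relaxed molecules of the two sides, the reactant side's energy being taken off the product side's; everything here is at B3LYP-D3(BJ)/def2-SVP in the gas phase, the geometries and harmonic frequencies too; in this class one molecule becomes two.

In electronic energy the reaction energy is -5.5 kcal/mol, with zero-point energy -9.1 kcal/mol: this step's correction comes to -3.6 kcal/mol.

The correction is a change in zero-point energy, the energy that every vibration keeps even at absolute zero: where one molecule splits, some of its vibrations turn into translation and rotation of the two parts, which takes from the product side's zero-point energy.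

For the 8,144 computed steps of whatever class in which one molecule becomes two, the largest with 24 non-hydrogen atoms, -3.8 kcal/mol is the median correction, and from -5.0 kcal/mol to -2.4 kcal/mol lie four in five; without a class to go by, the estimate is the electronic reaction energy less 3.8 kcal/mol, give or take 1.4 kcal/mol.

Among 149 counted steps of this class the median correction is -4.4 kcal/mol; -4.9 kcal/mol to -3.6 kcal/mol holds four in five; this step's own correction lies at the upper end of that range.

With the class known, take 4.4 kcal/mol off a further step's electronic reaction energy to get the one with zero-point energy, with a margin of 0.8 kcal/mol (how far that range reaches from its median); it is the correction's spread that the margin measures: how accurate the reaction energy is at this level is another matter.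

On this step, by the count of molecules alone, -5.5 kcal/mol less 3.8 kcal/mol gives -9.3 kcal/mol, 0.2 kcal/mol from the computed -9.1 kcal/mol: inside the count's margin of 1.4 kcal/mol.

By the class's rule the estimate is -5.5 kcal/mol less 4.4 kcal/mol, or -9.9 kcal/mol: a gap of 0.8 kcal/mol to the computed -9.1 kcal/mol, inside that rule's margin of 0.8 kcal/mol; here the coarser rule comes nearer.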